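I start at the reactant end, with every bond still as drawn. The molecule is `O[C:8](=[N+:5]=[CH-:3])[CH:4]=[CH2:1]`. I read it atom by atom. C8 carries a hydroxyl group. C8 is double-bonded to N5, and N5 is double-bonded to C3. N5 has the formal positive charge, C3 the formal negative one. On its other side C8 is single-bonded to C4, and C4 is double-bonded to the terminal methylene carbon C1. So the chain runs C3, N5, C8, C4, C1. Five atoms, two open ends.

Now the product, `O[C:8]1=[CH:4][CH2:1][CH:3]=[N:5]1`. The same five atoms make a ring. I compare the drawings bond by bond. C1-C3 forms, and it is the only new bond. C1-C4 drops to a single bond. C8-C4 rises to a double bond. C8-N5 drops to a single bond. Nothing breaks outright. The formal charges are gone in the product. The reacting atoms form a ring of five atoms at the transition state, the same five I just walked along.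

What is open? How high is the barrier? Where on the path does the transition state lie? How long is the new bond at that place? Does the path run through in one go, or does it pause? How does the energy stand when the ring is closed?

I need conventions to go on. For the energies, energies are given in electronic energy at B3LYP-D3(BJ)/def2-SVP in the gas phase, unless something else is named, and a barrier is counted from the minimum at the reactant end of the path. For the bonding, charges are IAO charges and bond orders are Wiberg bond orders in the IAO basis.

I take the shape of the path. In the calculation, the path runs in one stage. That leaves one saddle point to find.

I walk forward and watch the two chain ends, C1 and C3. The thing to look at is the distance between them and the bond order across the gap. The computed path has a point for this: 25% into the stretch of the path in which the bonds change, the electronic energy at B3LYP-D3(BJ)/def2-SVP in the gas phase stands at 9.2 kcal/mol above the minimum at the reactant end of the path; C1-C3 is 2.56 Å long (bond order 0.24).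

Next I look for the top. According to the calculation, the transition state comes at 32% of the stretch of the path in which the bonds change. On the bond changes, judged by how far the bond changes have come, the transition state is early. The climb comes out as a 9.5 kcal/mol barrier in electronic energy above the minimum at the reactant end of the path at B3LYP-D3(BJ)/def2-SVP in the gas phase. On the same geometries a second level gives a 7.9 kcal/mol barrier in electronic energy above the minimum at the reactant end of the path at ωB97M-V/def2-TZVP//B3LYP-D3(BJ)/def2-SVP in the gas phase.

One question on the new bond remains. Where does it reach its midpoint? By the computed bond orders, C1-C3 is half changed at 52% of the stretch of the path in which the bonds change.

Now I go on to the product end. There I look at the same pair of atoms again, C1 and C3, and at the energy beside them. The ring is what matters there. Close to the end of the stretch the optimised path shows the following state of the molecule: 98% into the stretch of the path in which the bonds change, the electronic energy at B3LYP-D3(BJ)/def2-SVP in the gas phase stands at 38.9 kcal/mol below the minimum at the reactant end of the path; C1-C3 is 1.66 Å long (bond order 0.97).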